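Look at the reactant first, `CC(=O)C(N)CO`. The ketone carbon has a methyl group on one side and, on the other, a carbon bearing the amino group. Beyond that carbon lies a methylene carbon with a hydroxyl group on it. An alcohol and a ketone thus sit in one small molecule, with the amino-bearing carbon between them, and two rearrangements can be drawn that need no outside reagent.

In channel 2 only hydrogens change partners: `C[C:8](C(N)[CH2:6][OH:1])=[O:10]>>C[CH:8](C(N)[CH:6]=[O:1])[OH:10]`. Here C8 is the ketone carbon with O10 on it, C6 is the methylene carbon carrying H6, and O1 is the hydroxyl oxygen carrying H1. The bonds C8-H6 and O10-H1 form; C6-H6 and O1-H1 break. C6-O1 rises to a double bond and C8-O10 drops to a single bond. The product is one molecule, `CC(O)C(N)C=O`, in which the ketone has become a secondary alcohol and the primary alcohol has become an aldehyde. At the transition state the reacting atoms form a ring of six atoms.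

Channel 1 breaks the carbon skeleton: `C[C:8](=O)[CH:9](N)[CH2:6][OH:1]>>N[CH:9]=[CH2:6].C[C:8](=O)[OH:1]`. In this drawing C8 is again the ketone carbon, C9 is the carbon with the amino group, C6 is the methylene carbon and O1 is the hydroxyl oxygen. C8-O1 forms; C9-C8 and C6-O1 break. C9-C6 rises to a double bond. The product side holds two molecules, `C=CN` and `CC(=O)O`. At the transition state the reacting atoms form a ring of four atoms.

The forecaster reasoned that the four-atom ring of channel 1 would give poor orbital overlap. It argued that channel 1 would have to cut a strong carbon-carbon single bond and a carbon-oxygen single bond, with small help from the amino group and the carbonyl. The forecaster thought that the six-atom ring of channel 2 would be an easy geometry, and that the two hydrogen shifts would reinforce one another. It reasoned that no bond between heavy atoms would have to break there. The forecaster expected that channel 2 would have the lower barrier.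

Barriers are counted from the reactant as the data set optimised it on its own; unless something else is named they are given in electronic energy, in the gas phase, at B3LYP-D3/TZVP. The energies are the RGD1 data set's own, at B3LYP-D3/TZVP; the set assigned each saddle point to its reaction with a trained classifier and reports no path followed from any of them at a DFT level; bond orders and charges are ours, at B3LYP-D3(BJ)/def2-SVP on the data set's geometries. The blind forecast that channel 2 would have the lower barrier does not hold: the barrier in electronic energy at B3LYP-D3/TZVP in the gas phase (above the reactant as the data set optimised it on its own) on channel 1, 58.7 kcal/mol, and that on channel 2, 58.4 kcal/mol, are about the same.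

Next, the two saddle points themselves. Bond orders are Wiberg bond orders in the IAO basis, at B3LYP-D3(BJ)/def2-SVP on the data set's geometries. A bond's progress here is its share of the change in bond order between the reactant and the product.

Channel 2 has the six-atom ring, and its optimised structure shows C8-H6 at 1.57 Å and O10-H1 at 1.06 Å and C6-H6 at 1.34 Å and O1-H1 at 1.49 Å at the transition state of channel 2. The four forming and breaking bonds have made 57% of their change in bond order on average. In the four-atom ring of channel 1, the calculation has C8-O1 at 1.64 Å and C9-C8 at 1.91 Å and C6-O1 at 1.95 Å at the transition state of channel 1. The three forming and breaking bonds have made 55% of their change in bond order on average.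

What can be said of the outcome? In the calculation, the barrier in electronic energy at B3LYP-D3/TZVP in the gas phase (above the reactant as the data set optimised it on its own) of channel 2 and that of channel 1 lie 0.3 kcal/mol apart, which counts as about the same. No winner is named among these channels: the data set holds further channels from this reactant that are not told here.

What remains is how the two saddle points differ. On how evenly the changing bonds have moved, the synchronicity at the transition state of channel 2, 0.80, is smaller than that at the transition state of channel 1, 0.94. Within channel 2, the bonds to H1 are the pair to compare: O1-H1 and O10-H1 are about equally far along at the transition state of channel 2. Set against the bonds to H6, at the transition state of channel 2, O10-H1 is further along than C8-H6, and at the transition state of channel 2, O10-H1 is further along than C6-H6. O1-H1 is further along than C8-H6 at the transition state of channel 2, and at the transition state of channel 2, C6-H6 is less advanced than O1-H1. The transition state is central in both channels. For the products of the two channels, the reaction energy in electronic energy at B3LYP-D3/TZVP in the gas phase (between the molecules of the two sides, each as the data set optimised it on its own) on channel 1, 4.3 kcal/mol, is lower than that on channel 2, 6.2 kcal/mol.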